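`O[CH2:2]O.C[C:1](N)=[O:4]`

Which bonds change when methanediol meets acetamide, and what margin do I keep on the barrier of a further step like this one?

Start with the ring of four atoms at the saddle point, C2, H2, O4 and C1, in the reaction `O[CH2:2]O.C[C:1](N)=[O:4]>>C[C:1](N)([OH:4])[CH:2](O)O`. A carbon-carbon bond forms, a hydrogen-oxygen bond forms, a carbon-hydrogen bond breaks and a carbon-oxygen double bond becomes a single bond: this pattern the step shares with the other members of its class, steps that start from two molecules, all from a public data set, all recomputed at one level. The sorting looks at the changing bonds and at which of them share an atom, at nothing beyond in the molecules; the members hold up to 10 non-hydrogen atoms.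

Take the two molecules one at a time. `O[CH2:2]O` is methanediol: its single carbon, C2, bears two hydroxyl groups and two hydrogens, and H2 is one of those hydrogens. `C[C:1](N)=[O:4]` is acetamide: its carbonyl carbon, C1, bears a methyl group, an amino group and O4. O4 is bound to C1 alone and carries no hydrogen, while the nitrogen of the amino group carries two.

The C2-H2 bond breaks, and the H2-O4 bond forms. The C2-C1 bond forms between the two molecules, and C1-O4 drops to a single bond. The product `C[C:1](N)([OH:4])[CH:2](O)O` holds a new carbon-carbon bond, C2-C1, and a new hydroxyl group on C1, made of O4 and H2. C1 now bears a methyl group, an amino group, that hydroxyl group and C2, and C2 bears two hydroxyl groups, one hydrogen and C1.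

In this class two molecules meet at the saddle point; level, geometries and harmonic frequencies: B3LYP-D3(BJ)/def2-SVP, gas phase; both barriers count from the separated molecules. To the electronic barrier is added the change in zero-point energy, the energy that a molecule's vibrations keep even at absolute zero. This step's barrier goes from 73.1 kcal/mol in electronic energy to 70.6 kcal/mol with zero-point energy: by -2.5 kcal/mol. 86 steps of the class are counted: their median correction is -2.0 kcal/mol, and four of five run from -2.9 kcal/mol to -1.0 kcal/mol; this step's correction lies inside that range. An estimate for a further step of the class: its electronic barrier with 2.0 kcal/mol taken off, give or take 1.0 kcal/mol; at least four counted steps in five bear that out. The rule's answer for this step is 71.1 kcal/mol, the calculated barrier 70.6 kcal/mol; they part by 0.5 kcal/mol: inside the margin.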